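Let us start with what the drawing shows. The diene `CO[c:8]1[cH:7][cH:6][cH:1]o1` is a five-membered ring with one oxygen in it. C8 carries a methoxy group and sits next to the ring oxygen; C1, on the other side of that oxygen, carries only hydrogen. C7 and C6 lie between them. The partner `[CH2:4]=[CH:3]C=O` has a formyl group on C3 and a plain methylene end at C4.

Written out with labels, the step is `CO[c:8]1o[cH:1][cH:6][cH:7]1.O=C[CH:3]=[CH2:4]>>CO[C@@:8]12O[C@@H:1]([CH:6]=[CH:7]1)[CH2:4][C@@H:3]2C=O`. Two new bonds appear: C8-C3 forms and C1-C4 forms. In the drawn structures C8-C7 drops to a single bond, C6-C1 drops to a single bond, C3-C4 drops to a single bond, and C7-C6 rises to a double bond. The methoxy carbon thus ends up joined to the formyl-bearing carbon. At the saddle point the reacting atoms form a ring of six atoms, and the arrangement is exo with the enal s-cis.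

Now we need energies, and a convention for them: the level is B3LYP-D3(BJ)/def2-SVP in the gas phase and the energies are given in electronic energy, unless something else is named; a barrier is counted from the separated molecules. How high is the barrier, and how does the number differ when we keep these structures and go through the other levels? We take the shifts before the barriers.

Keeping the name and changing the basis set, set against B3LYP-D3(BJ)/def2-SVP, B3LYP-D3(BJ)/def2-TZVP//B3LYP-D3(BJ)/def2-SVP raises the barrier, counted from the separated molecules, by 4.0 kcal/mol, both in electronic energy in the gas phase. Next on our board, set against B3LYP-D3(BJ)/def2-SVP, M06-2X/def2-TZVP//B3LYP-D3(BJ)/def2-SVP raises the barrier, counted from the separated molecules, by 6.5 kcal/mol, both in electronic energy in the gas phase. Back at the basis set of the geometry, set against B3LYP-D3(BJ)/def2-SVP, PBE0-D3(BJ)/def2-SVP//B3LYP-D3(BJ)/def2-SVP lowers the barrier, counted from the separated molecules, by 2.5 kcal/mol, both in electronic energy in the gas phase. For the fourth name, set against B3LYP-D3(BJ)/def2-SVP, ωB97M-V/def2-TZVP//B3LYP-D3(BJ)/def2-SVP raises the barrier, counted from the separated molecules, by 6.7 kcal/mol, both in electronic energy in the gas phase. For the remaining one, set against B3LYP-D3(BJ)/def2-SVP, ωB97X-D/def2-SVP//B3LYP-D3(BJ)/def2-SVP raises the barrier, counted from the separated molecules, by 3.6 kcal/mol, both in electronic energy in the gas phase.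

With the shifts on the board we write the barriers themselves beside them, in the same order: keeping the structures of the saddle point and of the minima on both sides as B3LYP-D3(BJ)/def2-SVP gave them, the barrier in electronic energy above the separated molecules in the gas phase is 7.7 kcal/mol at B3LYP-D3(BJ)/def2-SVP, 11.8 kcal/mol at B3LYP-D3(BJ)/def2-TZVP, 14.3 kcal/mol at M06-2X/def2-TZVP, 5.2 kcal/mol at PBE0-D3(BJ)/def2-SVP, 14.5 kcal/mol at ωB97M-V/def2-TZVP and 11.3 kcal/mol at ωB97X-D/def2-SVP.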